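`C[CH:8]([CH:4]=[O:3])[CH:9](NN)[OH:1]`

A: Start with the bonds. O3-H1 forms, H1-O1 breaks and C8-C9 breaks. That takes `C[CH:8]([CH:4]=[O:3])[CH:9](NN)[OH:1]` apart into `C/[CH:8]=[CH:4]\[OH:3]` and `NN[CH:9]=[O:1]`.

B: Read the rest off the drawing for me.

A: C9-O1 rises to a double bond, and so does C4-C8. C4-O3 drops to a single bond. The aldehyde oxygen O3 takes the hydrogen H1 from the hydroxyl oxygen O1, and the carbon chain parts between C8 and C9.

B: And the shape at the saddle point?

A: There the reacting atoms O1, H1, O3, C4, C8 and C9 form a ring of six atoms.

B: Then the open questions. How high is the barrier for this step? How much does the number depend on the level that is asked? Which convention do you use?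

A: Throughout, energies are given in electronic energy at B3LYP-D3(BJ)/def2-SVP in the gas phase, unless something else is named, and a barrier is counted from the minimum at the reactant end of the path.

B: Begin with the level of the geometry itself.

A: For this fragmentation the calculation finds a 17.9 kcal/mol barrier in electronic energy above the minimum at the reactant end of the path at B3LYP-D3(BJ)/def2-SVP in the gas phase. Across the whole step there is a reaction energy of -11.4 kcal/mol in electronic energy between the minima at the two ends of the path at B3LYP-D3(BJ)/def2-SVP in the gas phase.

B: Now keep the optimised structures and ask the next level by single points.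

A: That gives a 22.0 kcal/mol barrier in electronic energy above the minimum at the reactant end of the path at M06-2X/def2-TZVP//B3LYP-D3(BJ)/def2-SVP in the gas phase. As for the shift, going from B3LYP-D3(BJ)/def2-SVP to M06-2X/def2-TZVP//B3LYP-D3(BJ)/def2-SVP, in electronic energy in the gas phase, raises the barrier, counted from the minimum at the reactant end of the path, by 4.0 kcal/mol.

B: What about the two ends of the path there?

A: Between them lies a reaction energy of -7.4 kcal/mol in electronic energy between the minima at the two ends of the path at M06-2X/def2-TZVP//B3LYP-D3(BJ)/def2-SVP in the gas phase.

B: And the third level, on the same set of structures?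

A: The step now shows a 24.2 kcal/mol barrier in electronic energy above the minimum at the reactant end of the path at ωB97M-V/def2-TZVP//B3LYP-D3(BJ)/def2-SVP in the gas phase, with a reaction energy of -7.0 kcal/mol in electronic energy between the minima at the two ends of the path at ωB97M-V/def2-TZVP//B3LYP-D3(BJ)/def2-SVP in the gas phase.

B: How does that barrier stand against the starting value?

A: Here going from B3LYP-D3(BJ)/def2-SVP to ωB97M-V/def2-TZVP//B3LYP-D3(BJ)/def2-SVP, in electronic energy in the gas phase, raises the barrier, counted from the minimum at the reactant end of the path, by 6.3 kcal/mol.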